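Bonds to make and break in `C[C:5]#[N+:9][N-:8]/[CH:2]=[N:7]/Cc1ccccc1>>C[c:5]1[n:9][n:8][cH:2][n:7]1Cc1ccccc1`: C5-N7 forms, and no bond breaks outright. Reading along the open chain, C5 carries the methyl group and is drawn triple-bonded to N9, N9 is joined to N8, N8 to C2, and C2 is double-bonded to N7, which carries the benzyl group. N9 bears the positive formal charge and N8 the negative one. Closing C5-N7 reshuffles the rest of the drawing. N8-C2 rises to a double bond. C2-N7 drops to a single bond. C5-N9 goes from triple to double. The product carries a five-membered ring, and its drawing has no formal charges.

The step drawn here, read from left to right, is a ring closure of an N-imidoyl nitrile imine to a 4H-1,2,4-triazole.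

Two things stay open. How high is the saddle point on the way to the ring? And how far does that figure move when the kind of energy changes, with the saddle point itself staying the same?

Convention for these notes: the level is ωB97M-V/def2-TZVP//B3LYP-D3(BJ)/def2-SVP in the gas phase, the energies are given in electronic energy and a barrier is counted from the reactant at its lowest located minimum, unless something else is named.

Bare electronic energy is the starting rung: for the ring closure the calculation finds a barrier of 4.0 kcal/mol at ωB97M-V/def2-TZVP//B3LYP-D3(BJ)/def2-SVP in the gas phase, in electronic energy, above the reactant at its lowest located minimum. Zero-point energy is the next rung, and the climb stands at a barrier of 3.5 kcal/mol at ωB97M-V/def2-TZVP//B3LYP-D3(BJ)/def2-SVP in the gas phase, in electronic energy with zero-point energy, above the reactant at its lowest located minimum. Written as a shift, going from electronic energy to electronic energy with zero-point energy at B3LYP-D3(BJ)/def2-SVP in the gas phase moves the barrier, counted from the reactant at its lowest located minimum, by 0.5 kcal/mol: the two values count as about the same.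

Enthalpy comes next, with a barrier of 2.9 kcal/mol at ωB97M-V/def2-TZVP//B3LYP-D3(BJ)/def2-SVP in the gas phase, in enthalpy, above the reactant at its lowest located minimum. As a shift, going from electronic energy to enthalpy at B3LYP-D3(BJ)/def2-SVP in the gas phase lowers the barrier, counted from the reactant at its lowest located minimum, by 1.1 kcal/mol.

Free energy is the rung after that, and the harmonic treatment on the pressure reference gives a barrier of 5.2 kcal/mol at ωB97M-V/def2-TZVP//B3LYP-D3(BJ)/def2-SVP in the gas phase, in free energy (harmonic, 1 atm), above the reactant at its lowest located minimum. Against the bare value, going from electronic energy to free energy (harmonic, 1 atm) at B3LYP-D3(BJ)/def2-SVP in the gas phase raises the barrier, counted from the reactant at its lowest located minimum, by 1.2 kcal/mol. Now I swap the harmonic low modes for the Grimme treatment, which puts the climb at a barrier of 4.4 kcal/mol at ωB97M-V/def2-TZVP//B3LYP-D3(BJ)/def2-SVP in the gas phase, in free energy (low modes after Grimme, 1 atm), above the reactant at its lowest located minimum. Again as a shift, going from electronic energy to free energy (low modes after Grimme, 1 atm) at B3LYP-D3(BJ)/def2-SVP in the gas phase moves the barrier, counted from the reactant at its lowest located minimum, by 0.4 kcal/mol: the two values count as about the same.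

Final rung: the standard state. For a dissolved species, the standard state of a free energy is the reference concentration at which that species is counted, given as a molarity and taken as ideal. On that reference, the harmonic treatment gives a barrier of 5.2 kcal/mol at ωB97M-V/def2-TZVP//B3LYP-D3(BJ)/def2-SVP in the gas phase, in free energy (harmonic, 1 M), above the reactant at its lowest located minimum. The Grimme treatment on the same reference gives a barrier of 4.4 kcal/mol at ωB97M-V/def2-TZVP//B3LYP-D3(BJ)/def2-SVP in the gas phase, in free energy (low modes after Grimme, 1 M), above the reactant at its lowest located minimum.

The step shows a reaction energy of -62.0 kcal/mol at ωB97M-V/def2-TZVP//B3LYP-D3(BJ)/def2-SVP in the gas phase, in electronic energy, between the minima at the two ends of the path. The geometry functional shows a reaction energy of -54.5 kcal/mol at B3LYP-D3(BJ)/def2-SVP in the gas phase, in electronic energy, between the minima at the two ends of the path.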